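`C/[CH:1]=[N+:5](/C)[O-:4].FC(F)(F)OC[C:6]#[CH:2]>>C[C@H:1]1[N:5](C)[O:4][CH:2]=[C:6]1COC(F)(F)F`

`C/[CH:1]=[N+:5](/C)[O-:4].c1cc(C[C:6]#[CH:2])co1>>C[C@H:1]1[N:5](C)[O:4][CH:2]=[C:6]1Cc1ccoc1`

As drawn, from left to right, either reaction is a 1,3-dipolar cycloaddition of a nitrone to an alkyne.

The nitrone is the same in the trifluoromethoxy member and the 3-furyl member: C1 carries a methyl group and a hydrogen and is double-bonded to the positively charged N5, which carries a second methyl group and the negatively charged oxygen O4. The partner in each member is a terminal alkyne with the triple bond C6-C2; C2 bears a hydrogen and C6 bears a methylene carbon. The bond changes are also common to both members. C1-C6 forms and O4-C2 forms, and these two new bonds close a five-membered ring of C1, N5, O4, C2 and C6. As drawn, no bond breaks; C1-N5 drops to a single bond, and C6-C2 is a double bond in the product. The one change lies beyond the methylene carbon. In the trifluoromethoxy member that carbon carries a trifluoromethoxy group, joined through its oxygen; in the 3-furyl member it carries a 3-furyl group, a five-membered ring of four carbons and one oxygen. The changed group is attached to no reacting atom, and the methylene carbon stands between it and C6. Each product carries methyl groups on C1 and N5, a hydrogen on C2, and on C6 the methylene carbon with its group.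

The numbers compared are electronic energies in the gas phase; one set of geometries, from B3LYP-D3(BJ)/def2-SVP, serves both levels; either member's barrier starts from the separated molecules; two barriers that lie 1.0 kcal/mol or less apart count as too close to call.

At B3LYP-D3(BJ)/def2-SVP the calculation gives 4.9 kcal/mol for the trifluoromethoxy member and 9.1 kcal/mol for the 3-furyl member: the trifluoromethoxy member has the lower barrier, by 4.2 kcal/mol.

The trifluoromethoxy member's barrier stands at 10.4 kcal/mol and the 3-furyl member's at 14.5 kcal/mol at ωB97M-V/def2-TZVP, a gap of 4.1 kcal/mol with the trifluoromethoxy member as the lower.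

With the change of level the trifluoromethoxy member's barrier moves by +5.5 kcal/mol and the 3-furyl member's by +5.4 kcal/mol; taken as the 3-furyl member's barrier less the trifluoromethoxy member's, the gap is +4.2 kcal/mol at B3LYP-D3(BJ)/def2-SVP and +4.1 kcal/mol at ωB97M-V/def2-TZVP, a move of 0.1 kcal/mol.

Over 258 counted pairs, made of 264 reactions of this class, the same change of level moves a barrier by 4.9 kcal/mol in the median and a pair's gap by 0.5 kcal/mol, sizes without sign; eight of ten gaps move by 1.0 kcal/mol or less; where the gap is called at B3LYP-D3(BJ)/def2-SVP, in 180 pairs, the order holds at ωB97M-V/def2-TZVP in 148, turns in 1 and is too close to call in 31; this pair is among those counted.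

As for a further pair of this class, the gap at ωB97M-V/def2-TZVP is usually found within 1.0 kcal/mol of the gap at B3LYP-D3(BJ)/def2-SVP; against a gap's 0.5 kcal/mol, a barrier's own median move is 4.9 kcal/mol: twice as much or more; these numbers are on the change of level alone, not on how true either level is.

Worked on this pair: a move of 0.1 kcal/mol, within the allowance of 1.0 kcal/mol; the trifluoromethoxy member has the lower barrier at B3LYP-D3(BJ)/def2-SVP and at ωB97M-V/def2-TZVP alike: the order holds.

How often such an estimate holds was counted on some computed cases of the class; for further cases it may hold less often.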